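A: Bonds to make and break, in `c1(OC)c(OC)c(cc(c1)-c1c([C@H](O)c2[c:9]c(c(OC)cc2)OC[CH:6]=[CH2:5])ccs1)OC>>c1(OC)cc(cc(OC)c1OC)-c1c([C@@H](c2ccc(c3OC[C@@H:6]([c:9]23)[CH2:5])OC)O)ccs1`: C6-C9 forms, no drawn bond breaks, and C5-C6 becomes a single bond.

B: What sits on the reacting atoms?

A: C9 is the ring carbon drawn as the radical centre. One of its ring neighbours carries the allyl oxygen, and the other carries the carbon with the hydroxyl group. C6 is the inner alkene carbon, joined to that oxygen through a methylene group, and C5 is the terminal alkene carbon. In the product, C5 is a methylene group on C6, outside the new ring.

B: Is anything else in the molecule touched?

A: As drawn, the thiophene ring, the trimethoxyphenyl ring and the hydroxyl carbon keep their bonds. Read left to right, the step is a five-membered ring closure by an aryl radical onto an allyl group.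

B: How far apart are C6 and C9 in the transition state, and how long is C5-C6 there?

A: The transition state has a C6-C9 separation of 2.29 Å at the transition state and a C5-C6 distance of 1.35 Å at the saddle.

B: What do those lengths stand beside on either side?

A: The reactant shows a C5-C6 distance of 1.33 Å in the path's first minimum. The product shows C6-C9 of length 1.52 Å in the path's last minimum and a C5-C6 distance of 1.49 Å at the path's end.

B: How high is the climb to that transition state?

A: For the energies, the measure is gas-phase free energy (1 atm, 298 K, low modes treated after Grimme), from the minimum at the start of the path. The neural network potential OrbMol v2 supplied both energies and geometries. The ring closure faces a 1.9 kcal/mol barrier. A single starting conformer lies behind the barrier.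

B: And where does the step finish?

A: The computation finds a reaction energy of -32.2 kcal/mol, between the path's two minima. The potential mimics ωB97M-V in def2-TZVPD.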